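`CC[C:1]#[N+:3][CH2-:2].C/[CH:6]=[CH:9]/C=O`

Notes to self on what "the barrier" means for this cycloaddition. Two new bonds are needed: C1-C9 forms and C2-C6 forms. The partners are `CC[C:1]#[N+:3][CH2-:2]` and `C/[CH:6]=[CH:9]/C=O`, and the product is `CC[C:1]1=[N:3][CH2:2][C@H:6](C)[C@H:9]1C=O`. As drawn, C1, N3 and C2 come from the ethyl-bearing partner, while C6 and C9 come from the partner with the aldehyde group, so a five-membered ring closes. In the drawn structures C9-C6 drops to a single bond and C1-N3 drops from a triple to a double bond. There is just the one saddle point, in which the aldehyde carbonyl group is s-trans to the reacting C9-C6 double bond.

Questions to keep open while reading on. How high is the climb? How does the answer depend on the kind of energy quoted? How does it depend on where the count starts?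

Convention before anything else: barriers are counted from the separated molecules; unless something else is named they are given in electronic energy, in the gas phase, at ωB97M-V/def2-TZVP//B3LYP-D3(BJ)/def2-SVP. In that convention the calculation gives a barrier in electronic energy above the separated molecules at ωB97M-V/def2-TZVP//B3LYP-D3(BJ)/def2-SVP in the gas phase that comes to 1.4 kcal/mol.

Now the kinds of energy, one at a time. Zero-point energy is the vibrational energy that a molecule keeps even in its lowest vibrational state. With it included, the same saddle point has a barrier in electronic energy with zero-point energy above the separated molecules at ωB97M-V/def2-TZVP//B3LYP-D3(BJ)/def2-SVP in the gas phase that comes to 2.5 kcal/mol. The next kind is enthalpy, where I note a barrier in enthalpy above the separated molecules at ωB97M-V/def2-TZVP//B3LYP-D3(BJ)/def2-SVP in the gas phase that comes to 2.1 kcal/mol. Then comes free energy, and the computed value is a barrier in free energy (harmonic, 1 atm) above the separated molecules at ωB97M-V/def2-TZVP//B3LYP-D3(BJ)/def2-SVP in the gas phase that comes to 14.5 kcal/mol. For the size of that move, going from electronic energy to free energy (harmonic, 1 atm) at B3LYP-D3(BJ)/def2-SVP in the gas phase raises the barrier, counted from the separated molecules, by 13.1 kcal/mol. What does the treatment of the low modes do? Treated that way, the step shows a barrier in free energy (low modes after Grimme, 1 atm) above the separated molecules at ωB97M-V/def2-TZVP//B3LYP-D3(BJ)/def2-SVP in the gas phase that comes to 15.3 kcal/mol. What does the standard state do? Back with the harmonic treatment, the other standard state brings a barrier in free energy (harmonic, 1 M) above the separated molecules at ωB97M-V/def2-TZVP//B3LYP-D3(BJ)/def2-SVP in the gas phase that comes to 12.6 kcal/mol. With both choices changed, the entry is a barrier in free energy (low modes after Grimme, 1 M) above the separated molecules at ωB97M-V/def2-TZVP//B3LYP-D3(BJ)/def2-SVP in the gas phase that comes to 13.4 kcal/mol.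

Now the starting point of the count. From where else can the climb be counted? For the other starting point I get a barrier in electronic energy above the complex of the two partners at ωB97M-V/def2-TZVP//B3LYP-D3(BJ)/def2-SVP in the gas phase that comes to 6.2 kcal/mol. The free energy from the same zero is a barrier in free energy (harmonic, 1 atm) above the complex of the two partners at ωB97M-V/def2-TZVP//B3LYP-D3(BJ)/def2-SVP in the gas phase that comes to 8.9 kcal/mol, and the one with the low modes treated is a barrier in free energy (low modes after Grimme, 1 atm) above the complex of the two partners at ωB97M-V/def2-TZVP//B3LYP-D3(BJ)/def2-SVP in the gas phase that comes to 7.9 kcal/mol. How far apart do the two zeros lie at the level of the geometries? There, counted from the complex of the two partners the barrier in electronic energy at B3LYP-D3(BJ)/def2-SVP in the gas phase is 7.0 kcal/mol higher than counted from the separated molecules. One caution: in a basis of this size each partner borrows the other's basis functions once the two are close, which lowers the complex and the transition state by a few kcal/mol against the separated molecules (basis-set superposition).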